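How far does one oxygen atom, set into the chain on the carbon that takes up a migrating hydrogen, move the barrier of the transfer?

The case is a pair of reactions. The propyl member starts from `CCCC#[N+][CH-]C1=C(C)CCC1` and runs as `CCC[C:2]#[N+:4][CH-:3][C:9]1=[C:6]([CH3:5])CCC1>>CCC/[CH:2]=[N:4]/[CH:3]=[C:9]1/CCC[C:6]1=[CH2:5]`. The methoxymethyl member starts from `COCC#[N+][CH-]C1=C(C)CCC1` and runs as `COC[C:2]#[N+:4][CH-:3][C:9]1=[C:6]([CH3:5])CCC1>>COC/[CH:2]=[N:4]/[CH:3]=[C:9]1/CCC[C:6]1=[CH2:5]`. Both reactants carry a five-membered carbon ring, and the two differ in one group, the one on C2. Counted from C2, the second link of that chain is a methylene in the propyl group and an oxygen atom in the methoxymethyl group.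

Reading the drawing, H5 changes its partner: H5-C5 breaks and H5-C2 forms. The varied group is bonded directly to C2, an atom that gains a bond in this step. C5, the carbon that gives up H5, is separated from C2 by N4, C3, C9 and C6. Three questions are open. Does the group on C2 alter the barrier? Does it reach the distances to H5 at the transition state? Does it reach the energy of the product?

Here the level is ωB97M-V/def2-TZVP//B3LYP-D3(BJ)/def2-SVP in the gas phase, energies are told in electronic energy and a barrier is measured from the reactant at its lowest located minimum, save where something else is named. For the barrier, going from the propyl member to the methoxymethyl member raises the barrier in electronic energy above the reactant at its lowest located minimum at ωB97M-V/def2-TZVP//B3LYP-D3(BJ)/def2-SVP in the gas phase by 1.7 kcal/mol, from 17.0 kcal/mol to 18.7 kcal/mol.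

Attention now passes to the saddle point of each member. By bond order is meant the Wiberg bond order in the IAO basis, at B3LYP-D3(BJ)/def2-SVP. The group stands on C2. The bond to ask about is therefore the forming one, H5-C2, and beside it the breaking one, H5-C5. For the propyl chain, H5-C2 at the transition state of the propyl member, 1.39 Å, is longer than H5-C5, 1.33 Å. The oxygen-bearing chain comes next: H5-C2 at the transition state of the methoxymethyl member, 1.39 Å, is longer than H5-C5, 1.33 Å.

How far has each of the two bonds come? At the transition state of the propyl member, H5-C5 and H5-C2 are about equally far along, and H5-C5 and H5-C2 are about equally far along at the transition state of the methoxymethyl member. Set side by side, the two members are about the same in the H5-C2 distance, the H5-C5 distance, the mean share of their change in bond order that the two forming and breaking bonds have made and the synchronicity, all at the transition state. And where on the path does the saddle point lie? In the calculation, the transition state is central in both members.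

The rest of the molecule is rebuilt in the same step. As drawn, C5-C6 rises to a double bond, C9-C3 rises to a double bond, C6-C9 drops to a single bond and C2-N4 drops from a triple to a double bond. The reactant bears formal charges on N4 and C3, and the drawn product bears none. Where does each member end? The reaction energy in electronic energy between the reactant and the product, each at its lowest located minimum at ωB97M-V/def2-TZVP//B3LYP-D3(BJ)/def2-SVP in the gas phase for the propyl member, -23.8 kcal/mol, is lower than that for the methoxymethyl member, -22.0 kcal/mol.

One further pair of barriers stands beside the two already given: the barrier in electronic energy above the reactant at its lowest located minimum at B3LYP-D3(BJ)/def2-SVP in the gas phase for the propyl member, 14.1 kcal/mol, is lower than that for the methoxymethyl member, 15.3 kcal/mol.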